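You begin with the groups on the reacting atoms, as drawn in this step: `[H]/N=[C:6](/N)[N:5](C)[N:7]=[CH2:4]>>[H]/N=[C:6](/N)[N+:7](=[CH2:4])[N-:5]C`. By its class are meant the steps of two public data sets, computed anew, that share its pattern of bonds formed, broken and changed in order between the same elements. What sits on C6? Three nitrogens: an imino group, an amino group and N5, so C6 is the central carbon of a guanidine. And what sits on N5? It carries C6, a methyl group and N7, and it bears no formal charge. N7 is joined to N5 by a single bond and to C4 by a double bond, and C4 is a methylene end with its two hydrogens. The reactant is therefore a neutral molecule, a guanidine that carries a formaldehyde hydrazone unit on N5, and you find no formal charge anywhere in it. Neither structure holds a ring.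

Which bonds change? Lay the two structures side by side and you can count them: one forms and one breaks. N5-C6 breaks, and C6-N7 forms in the same step. The bond between the two nitrogens stays in place, and C4-N7 is drawn as a double bond on both sides of the arrow. The imino and amino groups stay on C6, the methyl group stays on N5, and no hydrogen changes its place, so the product is an isomer of the reactant. What is new in the product? C6 now stands on N7, which carries a formal positive charge and is bonded to C4, C6 and N5. N5 has lost the guanidine carbon, keeps the methyl group and N7, and carries a formal negative charge.

On geometries from B3LYP-D3(BJ)/def2-SVP throughout: electronic energies in the gas phase, with barriers from the minimum at the reactant end of the path. The barrier of this step: 71.5 kcal/mol at M06-2X/def2-TZVP; 71.1 kcal/mol at ωB97M-V/def2-TZVP; the move, -0.4 kcal/mol. Over 59 steps of the class, computed alike, that change has a median of -0.1 kcal/mol; its middle eight tenths run from -1.8 kcal/mol to +0.6 kcal/mol: this step lies inside that span. Between M06-2X/def2-TZVP and ωB97M-V/def2-TZVP the class's median move is small, -0.1 kcal/mol: on a next step of this class computed alike it is the allowance that counts: 1.7 kcal/mol around the barrier at M06-2X/def2-TZVP with the median added, as in eight of ten or more of these steps. For this step the sum is 71.4 kcal/mol and the barrier at ωB97M-V/def2-TZVP 71.1 kcal/mol: 0.3 kcal/mol apart, within the allowance; with nothing added the two barriers lie 0.4 kcal/mol apart; this step is one of the 59 steps counted.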